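The question: in the reaction `C1CO[B:8]([CH2:4][CH:3]=[CH2:1])O1.c1coc([CH:2]=[O:7])n1>>c1coc([C@H:2]([CH2:1][CH:3]=[CH2:4])[O:7][B:8]2OCCO2)n1`, which bonds are made and broken, and where does the barrier of this step stand among the steps of its class?

The bonds to be made are C1-C2 and B8-O7, and the bond to be broken is C4-B8. As drawn, from left to right, this step is an allylboration of an aldehyde.

The left-hand molecule, `[CH2:1]=[CH:3][CH2:4][B:8]1OCCO1`, holds a five-membered ring of boron, two oxygens and two methylene carbons. Boron B8 bears the two ring oxygens and, as its third substituent, the methylene carbon C4. C4 is joined to the methine carbon C3, and C3 carries a double bond to the terminal methylene carbon C1. The other molecule, `[O:7]=[CH:2]c1ncco1`, is an aldehyde: its carbon C2 bears a hydrogen, the oxygen O7 and an oxazole ring, attached through the ring carbon that stands between the ring nitrogen and the ring oxygen. No atom of the oxazole ring is among the labelled reacting atoms.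

The allyl chain bonds to C2 through C1, the end opposite to the one that held boron. C1-C3 drops to a single bond, C3-C4 rises to a double bond, and O7-C2 drops to a single bond. At the saddle point the reacting atoms form a ring of six atoms, B8, C4, C3, C1, C2 and O7, in a chair. In the product, `[CH2:4]=[CH:3][CH2:1][C@H:2]([O:7][B:8]1OCCO1)c1ncco1`, C2 is a stereocentre bearing hydrogen, the oxazole ring, O7 and the allyl chain through C1. C4 is now a terminal methylene carbon, and boron bears three oxygens: O7 and the two of its five-membered ring.

Barriers from the complex of the two partners, in electronic energy, in the gas phase, on geometries optimised at B3LYP-D3(BJ)/def2-SVP. A complex of the two molecules lies 9.9 kcal/mol below them at B3LYP-D3(BJ)/def2-SVP, and the saddle point 1.7 kcal/mol below them: counted from the separated molecules the barrier would be negative, so the barriers here count from the complex. One caution: in a basis of this size each partner borrows the other's basis functions once the two are close, which lowers the complex and the transition state by a few kcal/mol against the separated molecules (basis-set superposition). +2.6 kcal/mol: by so much this step's barrier moves from B3LYP-D3(BJ)/def2-SVP, 8.2 kcal/mol, to B3LYP-D3(BJ)/def2-TZVP, 10.8 kcal/mol. In its class, 112 steps computed alike, the same change comes to +3.2 kcal/mol in the median and to between +2.5 kcal/mol and +3.6 kcal/mol in eight of ten: this step lies inside that span. The barrier at B3LYP-D3(BJ)/def2-SVP with the class's median added came within 0.7 kcal/mol of the barrier at B3LYP-D3(BJ)/def2-TZVP in eight of ten or more of these steps: allow for as much on a next step of the class. On this step itself 8.2 kcal/mol with the median added gives 11.4 kcal/mol, 0.6 kcal/mol from the 10.8 kcal/mol at B3LYP-D3(BJ)/def2-TZVP: within that allowance; with nothing added the two barriers lie 2.6 kcal/mol apart; this step is one of the 112 steps counted.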